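A: One look at the drawing, one thought. `N#Cc1ccc(/[N:1]=[CH:3]/[C:9]2=[C:6]([CH3:2])CCC2)cc1>>N#Cc1ccc([NH:1]/[CH:3]=[C:9]2/CCC[C:6]2=[CH2:2])cc1`

A: The forecaster thought of a hydrogen migrating within the molecule, H2 going from the methyl carbon C2 to the imine nitrogen N1.

B: What class does that put the step in?

A: The step drawn here, read from left to right, is a [1,5] sigmatropic shift of hydrogen from a methyl group, cis to the imine carbon and facing the lone pair of nitrogen, to the nitrogen of a 1-azadiene, giving a dienamine.

B: Walk me through the drawing.

A: C2 is a methyl carbon on C6. C6 and C9 share the ring double bond, C9 carries C3, and C3 is double-bonded to N1, which bears the cyanophenyl ring. H2-N1 forms and H2-C2 breaks. C2-C6 rises to a double bond, and so does C9-C3. C6-C9 drops to a single bond, and so does C3-N1.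

B: How did the forecaster get from there to a barrier?

A: The forecaster pictured H2, C2, C6, C9, C3 and N1 as one cyclic arrangement. The forecaster reasoned that breaking the carbon-hydrogen bond of the methyl group would cost a lot. It expected the new bonds to be only partly formed at the transition state. The forecaster judged that the lone pair on N1 should help the transfer, but that the cyano-bearing aryl group should weaken that help.

B: And the balance of the step?

A: The forecaster thought the exocyclic methylene would be a less stable alkene than the ring double bond. It expected conjugation with the cyanophenyl group to stabilise the product. The step should then be only mildly uphill.

B: Where should the hydrogen sit at the transition state?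

A: The forecaster pictured it roughly midway between C2 and N1, which would make the transition state central. It reasoned that H2-C2 should be stretched somewhat more than H2-N1, since the step should cost energy and the methyl carbon-hydrogen bond should be the stronger one.

B: Now the calculation. What energies are we talking about?

A: For the energies, what follows is electronic energy at ωB97M-V/def2-TZVP on geometries from B3LYP-D3(BJ)/def2-SVP in the gas phase, with each barrier counted from the reactant at its lowest located minimum, wherever nothing else is named.

B: How high is the climb?

A: The calculation finds a 33.2 kcal/mol barrier at ωB97M-V/def2-TZVP//B3LYP-D3(BJ)/def2-SVP in the gas phase, in electronic energy, above the reactant at its lowest located minimum, at a saddle point with a single imaginary frequency of 1831i cm-1. The blind forecast of 33.0 kcal/mol for the barrier in electronic energy above the reactant at its lowest located minimum at ωB97M-V/def2-TZVP//B3LYP-D3(BJ)/def2-SVP in the gas phase turned out 0.2 kcal/mol too low, which counts as a hit.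

B: Is there anything on the way up?

A: The path runs in one stage.

B: And the balance between the two ends?

A: Next comes a reaction energy of 6.2 kcal/mol at ωB97M-V/def2-TZVP//B3LYP-D3(BJ)/def2-SVP in the gas phase, in electronic energy, between the reactant and the product, each at its lowest located minimum.

B: Where does H2 stand on the carbon side?

A: The optimised structures have H2-C2 measuring 1.10 Å at the reactant end of the path and H2-C2 measuring 1.40 Å at the transition state. The forecast of 1.38 Å for H2-C2 turned out 0.02 Å too short, which counts as a hit.

B: The nitrogen side?

A: Here the calculation has H2-N1 measuring 1.01 Å at the product end of the path and H2-N1 measuring 1.33 Å at the transition state. The forecast of 1.32 Å for H2-N1 turned out 0.01 Å too short, which counts as a hit.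

B: What about the electrons?

A: The bond orders are of Wiberg's kind, in the IAO basis and the charges are IAO charges, at B3LYP-D3(BJ)/def2-SVP. The saddle point has H2-N1 with a bond order of 0.44 at the transition state and H2-C2 with a bond order of 0.45. In the frame stand C2-C6 with a bond order of 1.34 and C9-C3 with a bond order of 1.37. Beside them stand C6-C9 with a bond order of 1.39 and C3-N1 with a bond order of 1.45.

B: Does the migrating atom carry charge?

A: The computed charges are 0.16 e on H2 at the reactant end of the path and 0.21 e on H2 at the transition state. On the carbon it leaves, they are -0.40 e on C2 at the reactant end of the path and -0.46 e on C2 at the transition state.

B: What does the motion across the saddle point look like?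

A: H2-N1 makes up 53% of the stretching of the two forming and breaking bonds in the imaginary mode, and H2-C2 makes up 47% of the stretching of the two forming and breaking bonds in the imaginary mode.

B: And the position of the transition state along the path?

A: H2-N1 has covered 49% of the way to its product bond order at the transition state, and H2-C2 has covered 53% of the way to its product bond order. The two forming and breaking bonds have made 51% of their change in bond order on average. The blind forecast that the transition state would be central holds: this is a central transition state.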